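At the reactant end of the path stand two molecules, the azimine `C/[N:9]=[N+:4](\C)[N-:1]C(C)=O` and the alkene `[CH2:2]=[CH:5]C(=O)OC`. The azimine holds a chain of three nitrogens, N1, N4 and N9. N1 is drawn as the anionic nitrogen and carries the acetyl group. N4, the middle atom, is drawn as the cationic nitrogen and carries a methyl group. N9 carries a second methyl group and is joined to N4 by a double bond. In the alkene, C5 bears the methyl ester group and C2 is the methylene end, and a double bond joins the two carbons.

The step drawn here, read from left to right, is a 1,3-dipolar cycloaddition of an azimine to an alkene.

In the discussion below, by bond order is meant the Wiberg bond order in the IAO basis, by charge the IAO charge. The labels fix which atoms meet. Two bonds form, N9-C5 and N1-C2. In the same step N9-N4 drops to a single bond, and C5-C2 drops to a single bond. The drawn product, `COC(=O)[C@H:5]1[CH2:2][N:1](C(C)=O)[N:4](C)[N:9]1C`, contains a five-membered ring of three nitrogens and two carbons; the azimine supplies three of the ring atoms and the alkene supplies two. Read round the ring from C5, the atoms are N9, N4, N1 and C2. N9 and N4 each keep their methyl group, N1 keeps the acetyl group and C5 keeps the ester group. The path followed in this discussion runs through the endo transition state, with the ester carbonyl group s-cis to the C5-C2 double bond.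

Three matters are open at this stage. How high is the barrier? Where does the transition state lie? And do N9-C5 and N1-C2 change together or one after the other?

For all that comes, energies are given in electronic energy at B3LYP-D3(BJ)/def2-SVP in the gas phase, unless something else is named, and a barrier is counted from the complex of the two partners. What there is to look at in the molecule is the pair of gaps between the partners, N9 to C5 and N1 to C2. At 1% of the stretch of the path in which the bonds change the electronic energy at B3LYP-D3(BJ)/def2-SVP in the gas phase is 1.6 kcal/mol above the complex of the two partners, with N9-C5 at 2.75 Å (bond order 0.06), N1-C2 at 2.47 Å (0.11).

The next place to look is the top of the climb. The transition state lies at 44% of the stretch of the path in which the bonds change. Judged by how far the bond changes have come, the transition state is early. The calculation puts the climb at a 7.0 kcal/mol barrier in electronic energy above the complex of the two partners at B3LYP-D3(BJ)/def2-SVP in the gas phase. Beside it stands an 11.0 kcal/mol barrier in electronic energy above the complex of the two partners at ωB97M-V/def2-TZVP//B3LYP-D3(BJ)/def2-SVP in the gas phase.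

Which of the two new bonds has come further at the transition state? At the transition state, N1-C2 is further along than N9-C5. That leaves the question of sequence over the whole stretch. Do the two new bonds change in separate stages? Along the path the bonds change in one stage. And in what order do they go? Along the path N9-C5 lags behind N1-C2. Where along the stretch does each new bond reach its midpoint? N1-C2 is half changed at 46% of the stretch of the path in which the bonds change, and N9-C5 is half changed at 69% of that stretch.

The same two gaps are the thing to look at once more, past the transition state. At 50% of the stretch of the path in which the bonds change the electronic energy at B3LYP-D3(BJ)/def2-SVP in the gas phase is 6.4 kcal/mol above the complex of the two partners, with N9-C5 at 2.32 Å (bond order 0.30), N1-C2 at 1.83 Å (0.59). The point at 50% of that stretch is not the path's end: its energy stands 31.8 kcal/mol above the minimum at the product end of the path. The path has a reaction energy of -25.4 kcal/mol in electronic energy between the minima at the two ends of the path at B3LYP-D3(BJ)/def2-SVP in the gas phase.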